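`CC(=O)[N-:3]/[N+:5](C)=[N:7]/C.C1[CH:2]=[CH:8]1>>CC(=O)[N:3]1[N:5](C)[N:7](C)[C@@H:2]2C[C@H:8]12` is the acetyl member, `C/[N:7]=[N+:5](\C)[N-:3]C(=O)C(F)(F)F.C1[CH:2]=[CH:8]1>>C[N:7]1[N:5](C)[N:3](C(=O)C(F)(F)F)[C@H:8]2C[C@@H:2]12` the trifluoroacetyl member. One class holds both reactions shown: taken from left to right as drawn, either one is a 1,3-dipolar cycloaddition of an azimine to an alkene.

Same in both members: the left-hand side holds two separate molecules, an azimine chain N3, N5, N7 and cyclopropene, whose ring double bond is C2-C8; methyl groups sit on N5 and N7. As drawn, N3 carries the negative formal charge, N5 the positive one, and N7-N5 is a double bond. The right-hand side is one molecule, with no formal charges: a five-membered ring of N3, N5, N7, C2 and C8, fused at C2-C8 to the three-membered ring. Two bonds form, N7-C2 and N3-C8. N7-N5 drops to a single bond, and so does C2-C8. The group that is changed is the acyl group on N3: acetyl in the acetyl member, trifluoroacetyl in the trifluoroacetyl member. It stands on N3 on both sides, and N3 is an atom with a new bond, N3-C8. Within that group the carbonyl carbon is next to N3, and the difference lies one atom beyond it: a methyl group on the carbonyl carbon in the acetyl member, a trifluoromethyl group there in the trifluoroacetyl member.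

Reactants and products keep the structures optimised at B3LYP-D3(BJ)/def2-SVP, at whichever level their energy is computed; reaction energies are ranked with their signs, the more negative being the lower, and not ranked at 1.0 kcal/mol or less apart; both reaction energies are defined alike: the difference between the separate, relaxed molecules of the two sides, with the left-hand side subtracted; gas phase and electronic energy are common to the four reaction energies. The acetyl member's reaction energy at B3LYP-D3(BJ)/def2-SVP amounts to -69.7 kcal/mol, the trifluoroacetyl member's to -64.1 kcal/mol: the acetyl member is lower in reaction energy by 5.6 kcal/mol. Taken at B3LYP-D3(BJ)/def2-TZVP, the reaction energy is -60.7 kcal/mol in the acetyl member's case and -54.6 kcal/mol in the trifluoroacetyl member's: the acetyl member is lower in reaction energy by 6.1 kcal/mol. The trifluoroacetyl member's reaction energy less the acetyl member's equals the energy of an exchange on paper, in which the trifluoroacetyl member's reaction runs forwards and the acetyl member's backwards. Between B3LYP-D3(BJ)/def2-SVP and B3LYP-D3(BJ)/def2-TZVP the shifts in reaction energy are +9.0 kcal/mol for the acetyl member, +9.5 kcal/mol for the trifluoroacetyl member; the difference was +5.6 kcal/mol and becomes +6.1 kcal/mol: a change of 0.5 kcal/mol. For this class the count runs over 300 pairs, which draw on 222 reactions: signs aside, the median is 10.1 kcal/mol for a reaction energy's shift and 0.6 kcal/mol for a difference's change, and 1.4 kcal/mol bounds the change in eight pairs out of ten; a lower member is named at B3LYP-D3(BJ)/def2-SVP in 235 pairs; at B3LYP-D3(BJ)/def2-TZVP that member stays lower in 212, gives way in 1, and the call is too close in 22; this pair was itself counted for the class. In the case of one more pair from this class, the difference at B3LYP-D3(BJ)/def2-TZVP can be put equal to the one at B3LYP-D3(BJ)/def2-SVP, a rule that is off by 1.4 kcal/mol or less eight times out of ten; the lower member stays the lower in 212 of 235 pairs that can be ranked; one reaction energy alone shifts by 10.1 kcal/mol in the median, at least double the 0.6 kcal/mol of a difference; whether either level is right in itself, these counts do not say. In this pair the difference changes by 0.5 kcal/mol, within the rule's 1.4 kcal/mol; the ranking is the same both times: the acetyl member lies lower at B3LYP-D3(BJ)/def2-SVP and at B3LYP-D3(BJ)/def2-TZVP.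

How often such an estimate holds was counted on some computed cases of the class; for further cases it may hold less often.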